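Ring to keep in view: in `C[S@:5]([CH2:3][C:6](c1ccc(Cl)cc1)=[CH2:8])=[O:9]>>C[S:5][O:9][CH2:8][C:6](c1ccc(Cl)cc1)=[CH2:3]` the reacting atoms at the saddle point form a ring of five atoms, C3, S5, O9, C8 and C6. Now the two sides of the drawing. On the left, S5 carries a methyl group, the doubly bonded O9 and C3; C3 is joined to C6, which bears the chlorophenyl group and the double bond to the methylene end C8. On the right, O9 stands between S5 and C8, and C3 is the methylene end. The three-carbon unit C3, C6, C8 is joined to sulfur through C3 on the left and to oxygen through C8 on the right, so its two ends trade roles. C8-O9 forms and C3-S5 breaks. C8-C6 drops to a single bond, C6-C3 rises to a double bond, and S5-O9 drops to a single bond.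

As drawn, from left to right, this step is a [2,3]-sigmatropic rearrangement of an allylic sulfoxide or selenoxide (the Mislow-Evans type).

These notes cover one saddle point at three levels. It and the minima on both sides were optimised at B3LYP-D3(BJ)/def2-SVP; PBE0-D3(BJ)/def2-TZVP and ωB97X-D/6-311+G(d,p) are single points on those structures. How high is the barrier at each level? What does the reaction energy come to at each? And how far does each single-point barrier stand from the one at the geometry's own level?

Convention for these notes: what follows is electronic energy at B3LYP-D3(BJ)/def2-SVP in the gas phase, with each barrier counted from the reactant at its lowest located minimum, wherever nothing else is named. Getting over the saddle point, the calculation starts with a barrier of 13.8 kcal/mol above the reactant at its lowest located minimum, in electronic energy at B3LYP-D3(BJ)/def2-SVP in the gas phase. The first single point on the same structures comes out with a barrier of 23.5 kcal/mol above the reactant at its lowest located minimum, in electronic energy at PBE0-D3(BJ)/def2-TZVP//B3LYP-D3(BJ)/def2-SVP in the gas phase. The second single point has a barrier of 22.1 kcal/mol above the reactant at its lowest located minimum, in electronic energy at ωB97X-D/6-311+G(d,p)//B3LYP-D3(BJ)/def2-SVP in the gas phase.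

Now the other end of the path, the product with O9 bonded to C8. The optimised minima give a reaction energy that comes to -10.9 kcal/mol between the reactant and the product, each at its lowest located minimum, in electronic energy at B3LYP-D3(BJ)/def2-SVP in the gas phase. The first single point brings a reaction energy that comes to 3.7 kcal/mol between the reactant and the product, each at its lowest located minimum, in electronic energy at PBE0-D3(BJ)/def2-TZVP//B3LYP-D3(BJ)/def2-SVP in the gas phase. The second single point has a reaction energy that comes to -6.8 kcal/mol between the reactant and the product, each at its lowest located minimum, in electronic energy at ωB97X-D/6-311+G(d,p)//B3LYP-D3(BJ)/def2-SVP in the gas phase.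

Back to the saddle point, for the shifts against the geometry's own level. With B3LYP-D3(BJ)/def2-SVP as the reference, PBE0-D3(BJ)/def2-TZVP//B3LYP-D3(BJ)/def2-SVP gives a barrier, counted from the reactant at its lowest located minimum, that is 9.7 kcal/mol higher, in electronic energy in the gas phase. For the second single point, with B3LYP-D3(BJ)/def2-SVP as the reference, ωB97X-D/6-311+G(d,p)//B3LYP-D3(BJ)/def2-SVP gives a barrier, counted from the reactant at its lowest located minimum, that is 8.3 kcal/mol higher, in electronic energy in the gas phase. Outside that comparison, ωB97M-V/def2-TZVP, which benchmarks usually find more accurate, gives this step a barrier of 26.5 kcal/mol and a reaction energy of +0.4 kcal/mol on the same geometries. In solution an allylic sulfoxide is as a rule more stable than its sulfenate, so that rearrangement usually runs slightly uphill.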